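`[H]/N=C\[C:4](=N\[H])[CH2:2]C.[NH3:7]`

As drawn, the reacting carbon C4 carries a double bond to an imine nitrogen, a single bond to a second imine carbon and a single bond to C2, the methylene carbon of an ethyl group, while the reacting nitrogen N7 belongs to ammonia and bears H7 with two further hydrogens: `[H]/N=C\[C:4](=N\[H])[CH2:2]C.[NH3:7]>>C[CH3:2].[H]/N=C\[C:4](=N\[H])[NH2:7]`. Sorted by what happens to the bonds, this step stands with steps that start from two molecules, from a public data set, recomputed alike, in which likewise a carbon-hydrogen bond forms, a carbon-nitrogen bond forms, a carbon-carbon bond breaks and a hydrogen-nitrogen bond breaks. The sorting looks at the changing bonds and at which of them share an atom, at nothing beyond in the molecules; the members hold up to 10 non-hydrogen atoms. The diimine `[H]/N=C\[C:4]([CH2:2]C)=N\[H]` has two hydrogens of its own on C2, along with the methyl group, and no hydrogen on C4. The bond C2-C4 breaks, which detaches the ethyl group from C4, and H7-N7 breaks in ammonia; C2-H7 forms and C4-N7 forms. Each bond that breaks shares one atom with each bond that forms. At the saddle point the reacting atoms C2, C4, N7 and H7 form a ring of four atoms. The products are ethane, `C[CH3:2]`, in which C2 now bears the former H7, and the amidine `[H]/N=C\[C:4]([NH2:7])=N\[H]`, in which C4 now bears the amino group of N7. On geometries from B3LYP-D3(BJ)/def2-SVP throughout: electronic energies in the gas phase, with barriers from the separated molecules. 81.3 kcal/mol at B3LYP/def2-SVP, 76.2 kcal/mol at B3LYP-D3(BJ)/def2-SVP: this step's barrier moves by -5.1 kcal/mol between the two. For that change the class's median is -6.2 kcal/mol over 90 steps computed alike; eight of ten lie between -7.7 kcal/mol and -4.5 kcal/mol; this step lies inside that span. For a next step computed alike expect the barrier at B3LYP-D3(BJ)/def2-SVP within 1.7 kcal/mol of its barrier at B3LYP/def2-SVP plus the class's median: in the class itself that held for eight of ten or more of the steps. If nothing is added, this step's barrier at B3LYP/def2-SVP is 5.1 kcal/mol off the one at B3LYP-D3(BJ)/def2-SVP; the class's median added gives a sum of 75.1 kcal/mol, 1.1 kcal/mol away: within the allowance. This step is itself among the 90 steps counted.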